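`O=[c:6]1[o:4][c:3](-c2ccccc2Cl)[n:9][s:1]1>>O=[C:6]=[O:4].Clc1ccccc1[C:3]#[N+:9][S-:1]`

`COC[c:3]1[n:9][s:1][c:6](=O)[o:4]1>>COC[C:3]#[N+:9][S-:1].O=[C:6]=[O:4]`

One class holds both reactions shown: taken from left to right as drawn, either one is a loss of carbon dioxide from a 1,3,4-oxathiazol-2-one to a nitrile sulfide.

Same in both reactions: the left-hand side is one neutral molecule holding a five-membered ring, and the right-hand side is two molecules, carbon dioxide and a nitrile sulfide. Going round the ring, the atoms are S1, N9, C3, O4 and C6, and C6 also carries a carbonyl oxygen. C3-O4 breaks and S1-C6 breaks. No pair of atoms gets a bond that it lacked on the left-hand side. C6-O4 rises to a double bond, and C6 with its two oxygens is the carbon dioxide. C3-N9 is a triple bond on the right-hand side, with a formal positive charge on N9 and a formal negative charge on S1.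

The one group that changes stands on C3, an atom whose bonds change, and it stays there on the right-hand side, at the carbon end of the nitrile sulfide. In the 2-chlorophenyl member a carbon of the benzene ring is bonded to C3, and the chlorine is further off, on the neighbouring ring carbon. In the methoxymethyl member a methylene carbon is bonded to C3, with the ether oxygen and its methyl group beyond it.

The reaction energies compared are electronic ones, from the single level B3LYP-D3(BJ)/def2-SVP; lower means more negative or less positive, and a lower member is named only where the two differ by more than 1.0 kcal/mol; the same structures, those optimised in the gas phase, are used in both media; right-hand side less left-hand side, taken between the separate, relaxed molecules of the two sides: that is either member's reaction energy.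

In the gas phase the 2-chlorophenyl member shows a reaction energy of 10.4 kcal/mol, the methoxymethyl member one of 15.1 kcal/mol; the difference comes to 4.7 kcal/mol, and the lower value belongs to the 2-chlorophenyl member.

In a conductor-like polarizable continuum model of acetonitrile, 8.6 kcal/mol is computed as the reaction energy of the 2-chlorophenyl member, 13.1 kcal/mol as that of the methoxymethyl member; the difference comes to 4.5 kcal/mol, and the lower value belongs to the 2-chlorophenyl member.

On paper, the methoxymethyl member's reaction forwards and the 2-chlorophenyl member's backwards add up to an exchange, whose energy is the methoxymethyl member's reaction energy less the 2-chlorophenyl member's.

On going from the gas phase to the conductor-like model of acetonitrile the reaction energy of the 2-chlorophenyl member shifts by -1.8 kcal/mol, the one of the methoxymethyl member by -2.0 kcal/mol; the difference reads +4.7 kcal/mol in the gas phase and +4.5 kcal/mol in the conductor-like model of acetonitrile and so changes by 0.2 kcal/mol.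

From 157 reactions of this class 189 pairs were formed and counted: the median sizes are 2.4 kcal/mol for the shift of a reaction energy and 0.3 kcal/mol for the change of a difference; in eight pairs out of ten the change stays at 0.8 kcal/mol or less; a lower member can be named in the gas phase in 50 pairs: in the conductor-like model of acetonitrile the same member is lower in 33, the other in none, and the call is too close in 17; this pair is part of that count.

If the pair is a new one of this class, the difference in the gas phase serves as the estimate in the conductor-like model of acetonitrile, to within 0.8 kcal/mol eight times out of ten; in 33 of the 50 ranked pairs the lower member stays the same; single reaction energies are shifted at least twice as much, 2.4 kcal/mol against 0.3 kcal/mol in the median; whether the continuum model is right in itself, these counts do not say.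

For this pair the rule is off by 0.2 kcal/mol, a miss within the 0.8 kcal/mol that covers eight pairs in ten; the ranking is the same both times: the 2-chlorophenyl member lies lower in the gas phase and in the conductor-like model of acetonitrile.

How often such an estimate holds was counted on some computed cases of the class; for further cases it may hold less often.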